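`CC[C:6](=O)[CH2:8][CH:2](O)O`

What happens to the atoms in this step, and how high is its barrier?

The ring in which the bonds change has four atoms at the saddle point, C2, C8, C6 and H2, of which the carbons are labelled in the reaction `CC[C:6](=O)[CH2:8][CH:2](O)O>>O[C:2](O)=[CH2:8].CC[CH:6]=O`. The class of this step gathers steps that start from one molecule, drawn from two public data sets and recomputed at one level, in each of which, as here, a carbon-hydrogen bond forms, a carbon-carbon bond breaks, a carbon-hydrogen bond breaks and a carbon-carbon single bond becomes a double bond. In the steps of one class the same bonds change and the same ones share an atom; the members have at most 10 non-hydrogen atoms.

Start with the reactant, an open chain of five carbons that holds a ketone and a geminal diol. The ketone carbon is C6, which carries the carbonyl oxygen and an ethyl group. C6 is also joined to C8, a methylene group, and C8 is joined to C2 at the end of the chain. C2 carries two hydroxyl groups and the hydrogen H2. C2 and C6 have no bond to each other in the reactant, and C8 stands between them. Now the changes. The new C6-H2 bond forms, and the C2-H2 bond breaks. The C8-C6 bond breaks, and the chain comes apart into two molecules. The C2-C8 bond rises to a double bond. One product is ethene-1,1-diol, with its new double bond between C2 and C8, and C8 is now a methylene end. The other is propanal, whose carbonyl carbon C6 now bears the former H2.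

Measured from the minimum at the reactant end of the path, the two barriers share one level, B3LYP-D3(BJ)/def2-SVP in the gas phase, which also gave geometries and harmonic frequencies; in this class one molecule passes through the saddle point. No vibration is ever at rest; what all of them keep at absolute zero is the zero-point energy, and its change enters the barrier. This step's barrier is 70.4 kcal/mol in electronic energy and 67.0 kcal/mol with zero-point energy: a correction of -3.4 kcal/mol. Counted over 270 of the class's steps, the correction has a median of -3.7 kcal/mol; the middle four fifths reach from -5.7 kcal/mol to -2.9 kcal/mol; the step told here lies inside that range. With 3.7 kcal/mol taken off, the electronic barrier met the barrier with zero-point energy within 2.0 kcal/mol in at least four of five counted steps; the same serves for a further step of the class. The rule's answer for this step is 66.7 kcal/mol, the calculated barrier 67.0 kcal/mol; they part by 0.3 kcal/mol: inside the margin.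

How often such an estimate holds was counted on some computed cases of the class; for further cases it may hold less often.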